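In `C1CCC(/[CH:1]=[CH:9]/[CH2:8][SiH3:5])C1` a cyclopentyl group sits on C1 and a silyl group, built on Si5, sits on C8; C9 stands between these two carbons, and the drawn double bond joins C1 and C9. C1 and C9 each carry one hydrogen there, and C8 is a methylene carbon. In `C1CCC([C@@H:1]([SiH3:5])[CH:9]=[CH2:8])C1` the silyl group sits on C1, next to the cyclopentyl group, and the drawn double bond joins C9 and C8, which has become a methylene end. C1 now holds four different groups: a hydrogen, the silyl group, the cyclopentyl group and the vinyl group made up of C9 and C8. The ring itself is drawn alike on both sides, and so are the three hydrogens on Si5. Both drawings hold the same atoms.

Two bonds at Si5 are in play: Si5-C8 breaks and Si5-C1 forms. Within the carbon chain, C9-C1 drops to a single bond and C8-C9 rises to a double bond. The step drawn here, read from left to right, is a 1,3-silyl shift of an allylsilane.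

What the drawings leave open is the course of the path: the energy along it and the place of the transition state. The charges are IAO charges and the bond orders are of Wiberg's kind, in the IAO basis. The level is B3LYP-D3(BJ)/def2-SVP in the gas phase and the energies are given in electronic energy, unless something else is named; a barrier is counted from the minimum at the reactant end of the path.

The bonds to watch are those at Si5, Si5-C8 and Si5-C1, and in the calculation at 3% of the stretch of the path in which the bonds change the electronic energy at B3LYP-D3(BJ)/def2-SVP in the gas phase is 22.2 kcal/mol above the minimum at the reactant end of the path, with Si5-C1 at 2.71 Å (bond order 0.05), Si5-C8 at 1.93 Å (0.84).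

Where does the transition state lie for the shift of Si5 from C8 to C1? The transition state lies at 50% of the stretch of the path in which the bonds change. How high is the barrier to this shift of Si5? The climb comes out as a barrier in electronic energy above the minimum at the reactant end of the path at B3LYP-D3(BJ)/def2-SVP in the gas phase that comes to 51.0 kcal/mol. Beside it stands a barrier in electronic energy above the minimum at the reactant end of the path at ωB97M-V/def2-TZVP//B3LYP-D3(BJ)/def2-SVP in the gas phase that comes to 48.8 kcal/mol. How far have the bond changes around Si5, C1, C8 and C9 come at the transition state? Judged by how far the bond changes have come at the transition state, 51% on average (under 40% early, over 60% late), the transition state is central; the per cent of the stretch says where it lies on the way, which is another measure. The path has a single stage.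

Back at Si5, Si5-C8 and Si5-C1 come into view again: at 98% of the stretch of the path in which the bonds change the electronic energy at B3LYP-D3(BJ)/def2-SVP in the gas phase is 21.3 kcal/mol above the minimum at the reactant end of the path, with Si5-C1 at 1.97 Å (bond order 0.82), Si5-C8 at 2.78 Å (0.05). At 98% of that stretch the path is not yet at its end: the energy there lies 17.8 kcal/mol above the minimum at the product end of the path. The calculation closes with a reaction energy in electronic energy between the minima at the two ends of the path at B3LYP-D3(BJ)/def2-SVP in the gas phase that comes to 3.5 kcal/mol.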